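What exactly changes in this molecule from the left side of the arrow to the right?

Start with the groups on the reacting atoms. On the left of the arrow stands `COCO[C:8](=[O:1])[N:4](C)[Si:5](C)(C)C`, and on the right stands `COCO/[C:8]([O:1][Si:5](C)(C)C)=[N:4]\C`. The step drawn here, read from left to right, is a 1,3-shift of a silyl group from nitrogen to oxygen.

The molecule on the left is a carbamate. N4 carries a methyl group and the trimethylsilyl group, whose silicon is Si5, and it is joined to the carbonyl carbon C8. O1 is the carbonyl oxygen on C8, and the third partner of C8 is the inner oxygen of a methoxymethoxy group, in which a methylene carbon links two oxygens and a methyl group caps the chain. The molecule on the right is an isomer of the one on the left. There Si5, with its three methyl groups, sits on O1, and the only partners of N4 are C8 and a methyl group. C8 now holds two oxygens by single bonds, O1 and the inner oxygen of the methoxymethoxy group.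

On the product side, Si5-O1 is the new bond, and Si5-N4 is gone. N4-C8 rises to a double bond, and C8-O1 drops to a single bond.

By reaction energy is meant the difference between the reactant and the product, each at its lowest located minimum; the geometries come from B3LYP-D3(BJ)/def2-SVP and stay the same at both levels; the energies are electronic, in the gas phase. At M06-2X/def2-TZVP this step's reaction energy is 8.9 kcal/mol; at ωB97M-V/def2-TZVP it is 9.5 kcal/mol; that is a shift of +0.6 kcal/mol. Over 198 counted steps of this class, the median shift is +0.9 kcal/mol and eight of ten fall between +0.5 kcal/mol and +1.4 kcal/mol; this step is among those counted and lies inside that span. Given a further step of the class, add 0.9 kcal/mol to the value at M06-2X/def2-TZVP, and the result estimates that step's reaction energy at ωB97M-V/def2-TZVP, with a margin of 0.5 kcal/mol, that span's farthest reach from its median; it is the shift's spread that the margin measures: how near either level comes to the true value is another matter. This step by the rule: 8.9 kcal/mol plus 0.9 kcal/mol comes to 9.8 kcal/mol; at ωB97M-V/def2-TZVP the calculation gives 9.5 kcal/mol, a gap of 0.3 kcal/mol, inside the margin.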